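The bonds to follow in `C[SiH2:7][CH2:3]/[CH:2]=[CH:5]/C#N>>C[SiH2:7][C@H:5](C#N)[CH:2]=[CH2:3]` are Si7-C5, which forms, and Si7-C3, which breaks. The step drawn here, read from left to right, is a 1,3-silyl shift of an allylsilane.

What surrounds these atoms? Si7 carries a methyl group and two hydrogens, and in the reactant it is bound to C3, the methylene end of the chain. C5, the other end of that chain, bears the cyano group and one hydrogen, and C2 links the two ends. So silicon has to travel from one end of a three-carbon chain to the other while the double bond shifts: C3-C2 rises to a double bond, and C2-C5 drops to a single bond.

The drawing leaves open how the two silicon-carbon bonds share this work. Does silicon let go of C3 while it is only starting to bind C5, or is it the reverse?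

Start with the geometry of the saddle point. The optimised structure has 2.41 Å for Si7-C5 and 2.44 Å for Si7-C3 at the transition state. Beside these lengths stand those of the two ends, Si7-C3 at 1.91 Å at the reactant end of the path and Si7-C5 at 1.94 Å at the product end of the path.

How far has each bond come? Bond orders are Wiberg bond orders in the IAO basis and charges are IAO charges, at B3LYP-D3(BJ)/def2-SVP. The saddle point has Si7-C5 with a bond order of 0.21 at the transition state and Si7-C3 with a bond order of 0.21. Si7-C5 stands at 24% of its change in bond order, while Si7-C3 stands at 78% of its change in bond order. As for the sequence, along the path Si7-C5 lags behind Si7-C3.

What of the carbon-carbon bonds inside the chain? Here the calculation finds C3-C2 with a bond order of 1.39 at the transition state and C2-C5 with a bond order of 1.19.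

Where between reactant and product does this saddle point lie? The two forming and breaking bonds have made 51% of their change in bond order on average, and the transition state is central. The path has a single stage.

How do the two silicon-carbon bonds share the motion across the saddle point? The structure has a single imaginary frequency of 304i cm-1, and of the stretching of the two forming and breaking bonds in the imaginary mode, Si7-C5 makes up 56%.

What happens to the charge at the two ends of the chain while silicon crosses between them? C3 starts with a charge of -0.52 e on C3 at the reactant end of the path and then has a charge of -0.38 e on C3 at the transition state. C5 starts with a charge of -0.21 e on C5 at the reactant end of the path and then has a charge of -0.35 e on C5 at the transition state. The moving silicon itself has a charge of 0.81 e on Si7 at the reactant end of the path and then a charge of 0.90 e on Si7 at the transition state.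

That leaves the energy: how high is the climb, and where does the step end? Unless something else is named, an energy here is an electronic energy at ωB97M-V/def2-TZVP on geometries from B3LYP-D3(BJ)/def2-SVP in the gas phase, and a barrier is counted from the minimum at the reactant end of the path. The climb comes out as a barrier of 44.7 kcal/mol in electronic energy above the minimum at the reactant end of the path at ωB97M-V/def2-TZVP//B3LYP-D3(BJ)/def2-SVP in the gas phase. The step closes with a 2.8 kcal/mol reaction energy in electronic energy between the minima at the two ends of the path at ωB97M-V/def2-TZVP//B3LYP-D3(BJ)/def2-SVP in the gas phase.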